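Notes to self on a one-group change in a ring closure. Start with the drawing. The azomethine ylide `C/[N+:1]([CH2-:5])=[CH:7]/[C:6](C)=O` has N1 in the middle with a methyl group and the formal plus charge, C5 as a bare methylene end with the formal minus charge, and an acetyl group on C7. The alkyne `CS[C:8]#[CH:2]` has a methylthio group on C8 and a hydrogen on C2. The other member keeps the alkyne and swaps the acetyl group for an isopropyl group: `CC(C)/[CH:7]=[N+:1](/C)[CH2-:5]`. The acetyl case as drawn is `C/[N+:1]([CH2-:5])=[CH:7]/[C:6](C)=O.CS[C:8]#[CH:2]>>CS[C:8]1=[CH:2][C@@H:7]([C:6](C)=O)[N:1](C)[CH2:5]1`. C7-C2 and C5-C8 form in the same step, C2-C8 drops to a double bond, N1-C7 drops to a single bond, and the product has a ring of five atoms. The group that varies therefore sits directly on an atom that gets a new bond.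

What would one guess from the drawing alone? The forecaster reasoned that the methylthio group would make C2 the nucleophilic end of the alkyne and C8 the electrophilic end. It expected the acetyl group to pull charge away from C7. That, it thought, should pair C7 with C2 as electrophile and nucleophile and leave the carbanionic C5 for C8, but it probably had the ylide's polarity backwards, since the acetyl group stabilizes negative charge at C7 and should make C5 the more electrophilic end. The forecaster assumed that some ground-state stabilization of the ylide would offset part of the supposed gain, but it judged that the electronic match would dominate. On that view, the isopropyl group should act as a weak donor and remove the charge match. Its two methyl groups should also hinder the approach of the alkyne at C7. The forecaster concluded that the acetyl member would have the lower barrier, and it guessed the gap as well.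

The setting, unless another is named: electronic energy, ωB97M-V/def2-TZVP//B3LYP-D3(BJ)/def2-SVP, the gas phase, with a barrier measured from the separated molecules. The blind forecast that the acetyl member would have the lower barrier does not hold: the barrier in electronic energy above the separated molecules at ωB97M-V/def2-TZVP//B3LYP-D3(BJ)/def2-SVP in the gas phase for the isopropyl member, -3.5 kcal/mol, is lower than that for the acetyl member, 3.1 kcal/mol. On the size of the gap, the blind forecast of 3.0 kcal/mol for the gap by which the acetyl member would lie below the other, both barriers taken in electronic energy above the separated molecules at ωB97M-V/def2-TZVP//B3LYP-D3(BJ)/def2-SVP in the gas phase, came out 9.6 kcal/mol too large. Going from one member to the other, the barrier in electronic energy above the separated molecules at ωB97M-V/def2-TZVP//B3LYP-D3(BJ)/def2-SVP in the gas phase of the isopropyl member lies 6.6 kcal/mol below that of the acetyl member.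

Now the two transition states, one bond at a time. For what follows, by bond order is meant the Wiberg bond order in the IAO basis, at B3LYP-D3(BJ)/def2-SVP. The transition state is early in both members. The varied group stands on C7, and the bond to ask about next is C7-C2. Here the share of its change in bond order that C7-C2 has made at the transition state of the acetyl member, 22%, is larger than that at the transition state of the isopropyl member, 16%. The other new bond, C5-C8, has the varied group on neither of its atoms. For this bond, the share of its change in bond order that C5-C8 has made at the transition state of the isopropyl member, 13%, is smaller than that at the transition state of the acetyl member, 23%. Within the acetyl member, C5-C8 and C7-C2 are about equally far along at the transition state of the acetyl member. Over both new bonds, the mean share of their change in bond order that the two forming bonds have made at the transition state of the isopropyl member, 14%, is smaller than that at the transition state of the acetyl member, 22%.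

How evenly do the two bonds change? On that, the synchronicity at the transition state of the isopropyl member, 0.89, is smaller than that at the transition state of the acetyl member, 0.97.

Then the end of the path: the reaction energy in electronic energy between the separate, relaxed molecules of the two sides at ωB97M-V/def2-TZVP//B3LYP-D3(BJ)/def2-SVP in the gas phase for the acetyl member, -73.9 kcal/mol, is higher than that for the isopropyl member, -88.0 kcal/mol. A second look at the two barriers: the barrier in electronic energy above the separated molecules at B3LYP-D3(BJ)/def2-SVP in the gas phase for the acetyl member, 0.1 kcal/mol, is higher than that for the isopropyl member, -6.4 kcal/mol.

And the share of C5-C8 at the transition state, does it go with the barrier?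

In this pair the lower barrier in electronic energy above the separated molecules at ωB97M-V/def2-TZVP//B3LYP-D3(BJ)/def2-SVP in the gas phase goes with the smaller share of its change in bond order that C5-C8 has made at the transition state.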